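`CN(C)C(=O)[C@:2]1(C)[CH2:4][O:5][C:9]1=O`

Both reactions start from a four-membered lactone that carries a methyl group and one further group at the carbon next to the carbonyl carbon, and both end in the same way: the ring comes apart into a ketene and formaldehyde. Labelled on the reacting atoms, the ring holds C2, C4, O5 and C9, with C9 as the carbonyl carbon. C2-C4 breaks and O5-C9 breaks. C2-C9 rises to a double bond, the one in the ketene, and C4-O5 rises to a double bond, the carbonyl of formaldehyde.

The two reactions differ in that one further group alone. One member has the dimethylcarbamoyl group, `CN(C)C(=O)[C@:2]1(C)[CH2:4][O:5][C:9]1=O>>CN(C)C(=O)[C:2](C)=[C:9]=O.[CH2:4]=[O:5]`; the other has the 4-pyridyl group, `C[C@:2]1(c2ccncc2)[CH2:4][O:5][C:9]1=O>>C[C:2](c1ccncc1)=[C:9]=O.[CH2:4]=[O:5]`. The group sits directly on C2, a reacting atom: C2 loses its bond to C4, and its bond to C9 rises to a double bond. Two questions are open. How high is the barrier in each member? And what happens to the two breaking bonds at the transition state when the group on C2 is exchanged?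

For the energies, barriers are counted from the reactant at its lowest located minimum; unless something else is named they are given in electronic energy, in the gas phase, at ωB97M-V/def2-TZVP//B3LYP-D3(BJ)/def2-SVP. On this count, from the 4-pyridyl member to the dimethylcarbamoyl member the barrier in electronic energy above the reactant at its lowest located minimum at ωB97M-V/def2-TZVP//B3LYP-D3(BJ)/def2-SVP in the gas phase goes down by 1.4 kcal/mol, from 64.2 kcal/mol to 62.8 kcal/mol. For the same two transition states, the barrier in electronic energy above the reactant at its lowest located minimum at B3LYP-D3(BJ)/def2-SVP in the gas phase for the 4-pyridyl member, 57.0 kcal/mol, and that for the dimethylcarbamoyl member, 57.9 kcal/mol, are about the same.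

Now the transition states, one bond at a time. Bond orders are Wiberg bond orders in the IAO basis, at B3LYP-D3(BJ)/def2-SVP. The group stands on C2. The next bond to ask about is C2-C4, the breaking bond at that atom. In the calculation, C2-C4 at the transition state of the dimethylcarbamoyl member, 2.31 Å, is shorter than that bond at the transition state of the 4-pyridyl member, 2.52 Å. As for bond order, the share of its change in bond order that C2-C4 has made at the transition state of the 4-pyridyl member, 73%, and that at the transition state of the dimethylcarbamoyl member, 70%, are about the same. Then comes O5-C9, the other breaking bond, which joins the ring oxygen to the carbonyl carbon. What do the optimised structures show for it? O5-C9 at the transition state of the dimethylcarbamoyl member, 1.83 Å, is longer than that bond at the transition state of the 4-pyridyl member, 1.68 Å. On the bond-order side, the share of its change in bond order that O5-C9 has made at the transition state of the 4-pyridyl member, 50%, is smaller than that at the transition state of the dimethylcarbamoyl member, 64%.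

Within one member the two bonds can also be set against each other. Which of them has come further in the 4-pyridyl member? At the transition state of the 4-pyridyl member, C2-C4 is further along than O5-C9. Along the path as a whole, the transition state is late in both members. The end of the step remains, with the ketene and formaldehyde as separate molecules. There, the reaction energy in electronic energy between the separate, relaxed molecules of the two sides at ωB97M-V/def2-TZVP//B3LYP-D3(BJ)/def2-SVP in the gas phase for the 4-pyridyl member, 36.0 kcal/mol, and that for the dimethylcarbamoyl member, 36.7 kcal/mol, are about the same.

Does the C2-C4 distance at the transition state go along with the barrier in this pair?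

In this pair the lower barrier in electronic energy above the reactant at its lowest located minimum at ωB97M-V/def2-TZVP//B3LYP-D3(BJ)/def2-SVP in the gas phase goes with the shorter C2-C4 distance at the transition state.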